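For the step `OCC1C[O:3][CH2:4]1>>[H][H].OC[C@H]1C[O+:3]=[C-:4]1`, what barrier do two kinds of calculation give, where does the step stand among its class, and what is to be allowed for on a next step of that class?

H4a-H4b has to form, C4-H4a and C4-H4b have to break, and O3-C4 rises to a double bond. By its class are meant the steps of two public data sets, computed anew, that share its pattern of bonds formed, broken and changed in order between the same elements.

The reactant is an oxetane with one substituent: a saturated four-membered ring of one oxygen and three carbons, with a hydroxymethyl group on one ring carbon. O3 is the ring oxygen, bonded to C4 and to the unlabelled ring methylene carbon. C4 is the other ring methylene carbon: it bears H4a and H4b, and its remaining bond goes to the ring carbon with the hydroxymethyl group. That substituted carbon has no bond to O3 and carries one hydrogen of its own. The hydroxyl group stands at the end of the side chain, and none of its bonds is on the list of those that change. H4a and H4b both leave C4, and each ends up bonded to the other. At the saddle point, C4, H4a and H4b form a ring of three of the four named atoms, and O3-C4 lies outside it.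

One product is dihydrogen, which holds no atom of the ring. The other keeps a four-membered ring with the hydroxymethyl group in place. New in that ring is the double bond O3-C4, with a positive formal charge on O3 and a negative formal charge on C4, which now bears no hydrogen. The ring carbon with the hydroxymethyl group is drawn there with a defined configuration.

Gas phase, electronic energies, barriers from the minimum at the reactant end of the path; the geometries come from B3LYP-D3(BJ)/def2-SVP. The barrier of this step: 93.4 kcal/mol at M06-2X/def2-TZVP; 90.5 kcal/mol at ωB97M-V/def2-TZVP; the move, -2.9 kcal/mol. Over 75 steps of the class, computed alike, that change has a median of -2.8 kcal/mol; its middle eight tenths run from -3.0 kcal/mol to -2.5 kcal/mol: this step lies inside that span. What to allow for on a next step of this class computed alike: 0.3 kcal/mol around the barrier at M06-2X/def2-TZVP with the class's median added, as in eight of ten or more of these steps. For this step too the sum came within the allowance: 90.6 kcal/mol, 0.1 kcal/mol from its barrier at ωB97M-V/def2-TZVP; without the median added the miss is 2.9 kcal/mol; this step is itself among the 75 steps counted.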